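`Clc1ccc([C@@:5]23[CH:4]=[CH:7][C@@H:10]([CH:9]=[CH:11]2)[CH2:2][CH2:8]3)cc1`

Student: If the 4-chlorophenyl group on C5 is replaced by a 2-furyl group, what happens to the barrier for losing ethylene?

Tutor: Let us begin with the drawings, `Clc1ccc([C@:5]23[CH:11]=[CH:9][C@H:10]([CH:7]=[CH:4]2)[CH2:2][CH2:8]3)cc1` and `c1coc([C@:5]23[CH:11]=[CH:9][C@H:10]([CH:7]=[CH:4]2)[CH2:2][CH2:8]3)c1`. Each is a bicyclic molecule with two bridgehead carbons, C5 and C10, joined by three bridges. Two of these bridges carry a drawn double bond, and the third is the two-carbon unit C8 and C2. The aryl group stands on C5, and C10 carries a hydrogen. In the reaction, C5-C8 and C10-C2 break, and C2-C8 rises to a double bond as ethylene leaves. The six carbons left behind become a benzene ring that keeps the group from C5. The change therefore sits directly on a reacting atom, one that loses a bond. Everything else in the two molecules is the same.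

Before any numbers, consider how a forecaster reasoned from the structures. The forecaster reasoned that both rings could stabilise a bridgehead that is losing a bond. It thought that the furyl oxygen would push electron density toward the attached carbon. It argued that this should help C5 somewhat better than a chlorophenyl ring with its mildly withdrawing chlorine. The forecaster concluded that the 2-furyl member would have the lower barrier, and it guessed a figure for the gap.

Barriers are counted from the reactant at its lowest located minimum; unless something else is named they are given in electronic energy, in the gas phase, at ωB97M-V/def2-TZVP//B3LYP-D3(BJ)/def2-SVP. Which of the two barriers lies under the other? The blind forecast that the 2-furyl member would have the lower barrier holds: the barrier in electronic energy above the reactant at its lowest located minimum at ωB97M-V/def2-TZVP//B3LYP-D3(BJ)/def2-SVP in the gas phase for the 2-furyl member, 32.6 kcal/mol, is lower than that for the 4-chlorophenyl member, 33.8 kcal/mol. And the size of the gap? The blind forecast of 1.5 kcal/mol for the gap by which the 2-furyl member would lie below the other, both barriers taken in electronic energy above the reactant at its lowest located minimum at ωB97M-V/def2-TZVP//B3LYP-D3(BJ)/def2-SVP in the gas phase, came out 0.3 kcal/mol too large, which counts as a hit. Going from one member to the other, the barrier in electronic energy above the reactant at its lowest located minimum at ωB97M-V/def2-TZVP//B3LYP-D3(BJ)/def2-SVP in the gas phase of the 4-chlorophenyl member lies 1.2 kcal/mol above that of the 2-furyl member.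

Now look inside the two transition states. The bond orders are of Wiberg's kind, in the IAO basis and the charges are IAO charges, at B3LYP-D3(BJ)/def2-SVP. The group stands on C5, and the bond to ask about at that carbon is C5-C8. The second bond to ask about is C10-C2, at the far bridgehead. C5-C8 at the transition state of the 4-chlorophenyl member, 2.16 Å, is longer than C10-C2, 2.02 Å. Beside it stands the other member: C10-C2 at the transition state of the 2-furyl member, 2.01 Å, is shorter than C5-C8, 2.16 Å. Across the pair, the two members are about the same in the C5-C8 distance, the C10-C2 distance, the charge on C5, the charge on C10, the charge on C2 and the charge on C8, all at the transition state. As for the position along the path, the transition state is central in both members.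

Next comes the place where the step ends: the reaction energy in electronic energy between the separate, relaxed molecules of the two sides at ωB97M-V/def2-TZVP//B3LYP-D3(BJ)/def2-SVP in the gas phase for the 2-furyl member, -2.1 kcal/mol, and that for the 4-chlorophenyl member, -1.9 kcal/mol, are about the same. Finally, at the level of the geometries, the barrier in electronic energy above the reactant at its lowest located minimum at B3LYP-D3(BJ)/def2-SVP in the gas phase for the 4-chlorophenyl member, 26.4 kcal/mol, is higher than that for the 2-furyl member, 24.7 kcal/mol.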